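Start with the bonds that have to be made and broken, by their atom labels, in the reaction as drawn: `C[Si](C)(C)C[C:4]1=[C:1](C(F)(F)F)[CH2:3][N:6]=[N:7][CH2:2]1>>C[Si](C)(C)C[C:4]([C:1](C(F)(F)F)=[CH2:3])=[CH2:2].[N:6]#[N:7]`. The step drawn here, read from left to right, is a retro-Diels-Alder loss of dinitrogen from a 3,6-dihydropyridazine to a diene.

The bonds that break are C3-N6 and C2-N7, two carbon-nitrogen single bonds. No pair of atoms that stands unbonded on the left is joined by a new bond on the right. The other changes lie between atoms that are already joined. C3-C1 rises to a double bond, and C4-C2 rises to a double bond. C1-C4, the carbon-carbon double bond of the reactant, drops to a single bond. N6-N7, a double bond on the left, is the triple bond of dinitrogen on the right.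

The left side is one molecule, a ring of six atoms holding two neighbouring nitrogens and four carbons. C3 is a methylene carbon between C1 and N6, and C2 is a methylene carbon between C4 and N7. C1 carries a trifluoromethyl group. C4 carries a trimethylsilylmethyl group, a methylene link to a silicon with three methyl groups on it.

The right side is two molecules. One is dinitrogen, made of N6 and N7 alone. The other is the diene, an open chain of four carbons in the order C3, C1, C4, C2, with a methylene group at each end and the two substituents on its inner carbons.

The two levels differ in how the energy is computed, not in the structures: the geometries are those of B3LYP-D3(BJ)/def2-SVP; by reaction energy is meant the difference between the separate, relaxed molecules of the two sides; electronic energies in the gas phase are used throughout. From B3LYP-D3(BJ)/def2-SVP to B3LYP-D3(BJ)/def2-TZVP this step's reaction energy goes from -25.6 kcal/mol to -32.2 kcal/mol; that is a shift of -6.6 kcal/mol. For this class (345 counted steps), the median shift is -6.1 kcal/mol, with eight of ten between -6.6 kcal/mol and -5.5 kcal/mol; this step is among those counted and lies at the lower end of that span. For a further step of this class, take 6.1 kcal/mol off the value at B3LYP-D3(BJ)/def2-SVP, and the result estimates that step's reaction energy at B3LYP-D3(BJ)/def2-TZVP; 0.6 kcal/mol is the margin, as far as that span reaches from the median; such a margin covers the move from one level to the other and says nothing of the error left at the second. Worked on this step, -25.6 kcal/mol less 6.1 kcal/mol makes -31.7 kcal/mol, where B3LYP-D3(BJ)/def2-TZVP gives -32.2 kcal/mol; the difference, 0.5 kcal/mol, is inside the margin.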